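Before any number, look at the two partners as drawn. The diene `F/[CH:2]=[CH:9]/[CH:3]=[CH2:5]` carries a single fluorine on C2, at one terminus of its four-carbon chain. The other terminus, C5, is a bare methylene end with nothing on it. Between them lie C9 and C3, each with one hydrogen. The alkyne `N#C[C:6]#[CH:7]` offers two carbons: C6 carries the cyano group, and C7 carries a hydrogen and nothing else. So each molecule has one end with a group on it and one end without, and they can meet in two ways. For anyone planning to make this ring, the practical question is plain: which end of the diene gets joined to the carbon holding the cyano group?

On the ortho path, drawn as `F/[CH:2]=[CH:9]/[CH:3]=[CH2:5].N#C[C:6]#[CH:7]>>N#C[C:6]1=[CH:7][CH2:5][CH:3]=[CH:9][C@H:2]1F`, C5-C7 forms and C2-C6 forms. The product `N#CC1=CCC=C[C@H]1F` has the carbon holding fluorine joined directly to the carbon holding the cyano group. On the meta path, drawn as `F/[CH:2]=[CH:9]/[CH:3]=[CH2:5].N#C[C:6]#[CH:7]>>N#C[C:6]1=[CH:7][C@H:2](F)[CH:9]=[CH:3][CH2:5]1`, C5-C6 forms and C2-C7 forms. In its product `N#C[C:6]1=[CH:7][C@H:2](F)[CH:9]=[CH:3][CH2:5]1`, the ring atom C7 stands between those two carbons. Both products keep the fluorine and the cyano group, and C2 is a stereocentre in each as drawn. Either way the product ring holds six atoms. C3-C9 rises to a double bond, C5-C3 and C9-C2 each drop to a single bond, and C6-C7 drops to a double bond.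

The forecaster reasoned that the cyano group would leave the larger acceptor lobe on C7. It reasoned that the fluorine lone pair would push the larger donor lobe onto the opposite terminus, C5. The forecaster judged that pairing C5 with C7 would be the best orbital match and that the meta pairing would be mismatched. The forecaster expected that the ortho path would have the lower barrier.

What follows is electronic energy at ωB97M-V/def2-TZVP on geometries from B3LYP-D3(BJ)/def2-SVP in the gas phase, with each barrier counted from the separated molecules, wherever nothing else is named. On the barriers themselves, the blind forecast that the ortho path would have the lower barrier does not hold: the barrier in electronic energy above the separated molecules at ωB97M-V/def2-TZVP//B3LYP-D3(BJ)/def2-SVP in the gas phase on the meta path, 19.2 kcal/mol, and that on the ortho path, 19.7 kcal/mol, are about the same.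

Now for the transition states, where the reacting atoms form a ring of six atoms on each path. Start with the ortho structure, where C5-C7 at the ortho transition state, 2.10 Å, is shorter than C2-C6, 2.58 Å. Across on the meta path, C2-C7 at the meta transition state, 2.12 Å, is shorter than C5-C6, 2.48 Å. Lengths alone leave open how far each new bond has come, and that takes a second yardstick: the bond orders are of Wiberg's kind, in the IAO basis, at B3LYP-D3(BJ)/def2-SVP. By that measure, on average the two forming bonds stand at 27% of their change in bond order at the ortho transition state, and on average the two forming bonds stand at 28% of their change in bond order at the meta transition state. The transition state is early in both paths.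

Next, set the two paths against each other on energy. The barrier in electronic energy above the separated molecules at ωB97M-V/def2-TZVP//B3LYP-D3(BJ)/def2-SVP in the gas phase of the ortho path and that of the meta path lie 0.5 kcal/mol apart, which counts as about the same. The meta path and the ortho path lie too close to name a winner.

How evenly do the two new bonds develop on each path? The synchronicity at the ortho transition state, 0.63, is smaller than that at the meta transition state, 0.76. Taking the ortho bonds one by one, at the ortho transition state, C5-C7 is further along than C2-C6.

A chemist choosing between the two ring isomers will also ask about the overall energy of reaction, and here the reaction energy in electronic energy between the separate, relaxed molecules of the two sides at ωB97M-V/def2-TZVP//B3LYP-D3(BJ)/def2-SVP in the gas phase on the meta path, -67.4 kcal/mol, and that on the ortho path, -67.1 kcal/mol, are about the same. The last check is the level used for the geometries, where the barrier in electronic energy above the separated molecules at B3LYP-D3(BJ)/def2-SVP in the gas phase on the meta path, 13.3 kcal/mol, and that on the ortho path, 12.9 kcal/mol, are about the same.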